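Question: which bonds change in the step `O=[C:4]1[CH2:6][CH:8]=[CH:5][C@H:2](C(F)(F)F)[O:9]1>>O=[C:4]=[O:9].FC(F)(F)/[CH:2]=[CH:5]/[CH:8]=[CH2:6]`, and what barrier does the step carry?

The reactant `O=[C:4]1[CH2:6][CH:8]=[CH:5][C@H:2](C(F)(F)F)[O:9]1` is a six-membered ring of five carbons and one oxygen, with C4, C6, C8, C5, C2 and O9 in ring order. C2 carries the trifluoromethyl group, one hydrogen and the ring oxygen O9, and it is the one stereocentre of the molecule as drawn. C4 is the carbonyl carbon: it bears the exocyclic oxygen and is bonded to O9 on one side and to the methylene carbon C6 on the other. C8 and C5 are the two alkene carbons, each with one hydrogen; C8 is joined to C6, and C5 is joined to C2.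

As drawn, from left to right, this step is a retro-hetero-Diels-Alder loss of carbon dioxide from a 3,6-dihydro-2-pyranone to a diene.

Two ring bonds break: C6-C4 and C2-O9. C4 leaves with O9 and the exocyclic oxygen as `O=[C:4]=[O:9]`, and O9-C4 rises to a double bond, which gives C4 two double bonds to oxygen. The four carbons C2, C5, C8 and C6 stay joined as the open chain `[CH2:6]=[CH:8]/[CH:5]=[CH:2]/C(F)(F)F`. In this chain C6-C8 rises to a double bond, C5-C2 rises to a double bond, and C8-C5 drops to a single bond. C6 is now a methylene end. C2 bears the trifluoromethyl group and one hydrogen, its stereocentre is gone, and the C5-C2 double bond is drawn trans. No hydrogen moves between atoms.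

Barriers from the reactant at its lowest located minimum, in electronic energy, in the gas phase, on geometries optimised at B3LYP-D3(BJ)/def2-SVP. This step's barrier reads 43.6 kcal/mol at B3LYP/def2-SVP and 43.6 kcal/mol at B3LYP-D3(BJ)/def2-SVP, a move by 0.0 kcal/mol. That move has a median of -1.0 kcal/mol in its class (476 steps computed alike) and runs from -1.7 kcal/mol to -0.1 kcal/mol in eight of ten: this step lies over the upper end of that span. A next step of this class computed alike: its barrier at B3LYP/def2-SVP plus the class's median, give or take 0.9 kcal/mol, is what to expect at B3LYP-D3(BJ)/def2-SVP: it held in eight of ten or more of these steps. For this step the sum is 42.6 kcal/mol and the barrier at B3LYP-D3(BJ)/def2-SVP 43.6 kcal/mol: 1.0 kcal/mol apart, outside the allowance.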